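`COC(=O)C[C:3]1=[CH:2][C@@H:5](C)[C:9](=[O:6])[CH2:1]1>>COC(=O)C[C:3](/[CH:2]=[CH:5]/C)=[CH2:1].[C-:9]#[O+:6]`

`C[C@H:5]1[CH:2]=[C:3](C=O)[CH2:1][C:9]1=[O:6]>>C/[CH:5]=[CH:2]/[C:3](C=O)=[CH2:1].[C-:9]#[O+:6]`

Read from left to right, both reactions drawn here are of one class: each is a cheletropic loss of carbon monoxide from a cyclic ketone to a diene.

The single change between the two structures sits on C3: the (methoxycarbonyl)methyl member carries a methylene group joined to a methyl ester there, and the formyl member carries an aldehyde group. Each reactant is a five-membered cyclic ketone with one double bond in the ring and one methyl group on the ring. C9 is the ketone carbon, with its oxygen O6, and its ring neighbours are C5 and C1. C5 bears the methyl group and is joined to C2; C1 is a ring methylene joined to C3; C2-C3 is the ring double bond. In both reactions two bonds break, C5-C9 and C1-C9. C5-C2 rises to a double bond, as does C3-C1, C9-O6 rises to a triple bond, and C2-C3 drops to a single bond. The changed group stands on neither breaking bond: its carbon C3 is next to C1, which loses its bond to C9. In the formyl member the aldehyde carbon is bonded directly to C3; in the (methoxycarbonyl)methyl member the methylene stands between C3 and the ester carbonyl. The products are carbon monoxide, made of C9 and O6, and an open-chain diene with a methylene end at C1, the methyl group on C5 and the changed group on C3.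

The geometries come from the gas phase for both media; a gap is called only where it is larger than 1.0 kcal/mol; electronic energy and the level B3LYP-D3(BJ)/def2-SVP apply to every barrier here; either member's barrier starts from the reactant at its lowest located minimum. In the gas phase the barrier is 51.0 kcal/mol for the (methoxycarbonyl)methyl member and 49.6 kcal/mol for the formyl member: the formyl member has the lower barrier, by 1.4 kcal/mol. The (methoxycarbonyl)methyl member comes to a barrier of 52.2 kcal/mol in a conductor-like polarizable continuum model of toluene, the formyl member to one of 50.6 kcal/mol; the formyl member's is the lower by 1.6 kcal/mol. With the change of medium the (methoxycarbonyl)methyl member's barrier moves by +1.2 kcal/mol and the formyl member's by +1.0 kcal/mol; the gap between the two, counted as the formyl member's barrier less the (methoxycarbonyl)methyl member's, changes from -1.4 kcal/mol to -1.6 kcal/mol, by 0.2 kcal/mol. Taking the counted pairs of the class together, 320 pairs of 264 reactions, 1.1 kcal/mol is the median size of a barrier's move and 0.1 kcal/mol that of a gap's; eight of ten gaps move by 0.3 kcal/mol or less; of the 131 pairs whose gap is called in the gas phase, the order in the conductor-like model of toluene is the same in 122, the reverse in none and too close to call in 9; this pair is one of those counted. When a further pair of the class is taken up, the gap in the gas phase stands for the gap in the conductor-like model of toluene, give or take 0.3 kcal/mol in eight cases of ten; the barriers themselves move at least twice as far: 1.1 kcal/mol in the median against 0.1 kcal/mol; what is counted is what the change of medium does to a pair's gap, not the error of the continuum model. Here the gap moves by 0.2 kcal/mol, which is within the allowance of 0.3 kcal/mol; and the order stands: the lower barrier is the formyl member's in the gas phase and in the conductor-like model of toluene.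

How often such an estimate holds was counted on some computed cases of the class; for further cases it may hold less often.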